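In `C[C:6](C)([CH2:7][CH:9]=[CH2:3])[CH:2]=[CH2:8]>>C[C:6](C)=[CH:2][CH2:8][CH2:3][CH:9]=[CH2:7]`, the bond to be made is C3-C8 and the bond to be broken is C7-C6. As drawn, from left to right, this step is a Cope rearrangement. The reactant, `[CH2:3]=[CH:9][CH2:7][C:6](C)(C)[CH:2]=[CH2:8]`, is an open-chain diene with two terminal double bonds, C3-C9 and C2-C8. C6 is a quaternary carbon bearing two methyl groups, the vinyl carbon C2 and the methylene carbon C7, and C7 is joined to C9. The ends C3 and C8 each carry two hydrogens, while C2 and C9 each carry one. In the product, `[CH2:7]=[CH:9][CH2:3][CH2:8][CH:2]=[C:6](C)C`, the new single bond C3-C8 joins two methylene carbons. C3-C9 and C2-C8 drop to single bonds. C9-C7 rises to a double bond, with C7 now a methylene end. C6-C2 rises to a double bond, and its end C6 carries the two methyl groups. Measured from the reactant at its lowest located minimum, the two barriers share one level, B3LYP-D3(BJ)/def2-SVP in the gas phase, which also gave geometries and harmonic frequencies; in this class one molecule passes through the saddle point. Vibrations keep half a quantum each even at absolute zero: the zero-point energy; its change on the way to the saddle point goes into the barrier. With zero-point energy the barrier of this step reads 30.4 kcal/mol, in electronic energy 31.2 kcal/mol: they differ by the correction, -0.8 kcal/mol. Among 506 steps of this class the correction runs from -1.5 kcal/mol to -0.5 kcal/mol in four cases of five, with -1.1 kcal/mol as its median; the step told here lies inside that range. For a further step of the class: its electronic barrier less 1.1 kcal/mol, margin 0.6 kcal/mol: enough in at least four of five counted steps. On this step the rule predicts 30.1 kcal/mol, the calculation finds 30.4 kcal/mol, 0.3 kcal/mol away, inside the margin. This step's electronic barrier is better taken from ωB97M-V/def2-TZVP, which on the same geometries gives 38.2 kcal/mol.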